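Which bonds have to be made and which lost when `F[C:3]F.C[C:2](C)=[CH:8]C(F)(F)F>>C[C:2]1(C)[C:3](F)(F)[C@H:8]1C(F)(F)F` is read from left to right?

As drawn, from left to right, this step is an addition of a singlet carbene to an alkene (cyclopropanation).

Two new bonds have to be made, C3-C2 and C3-C8, and both end on C3. No bond is drawn as breaking outright: C2-C8, double on the left, drops to a single bond on the right. The left side holds two molecules. One is difluorocarbene, a single carbon, C3, with two fluorine atoms on it, two bonds in all and no formal charge. The other is an open-chain alkene of five carbon atoms, with C2 and C8 as its double-bonded pair. C2 bears two methyl groups, and C8 bears one hydrogen and a trifluoromethyl group. The right side is one molecule, a cyclopropane whose three ring atoms are C2, C3 and C8. Every atom of the two reactants is found in it, and there is no by-product. C3 goes from two bonds to four. C8 is the one stereocentre of the product, drawn with a set configuration, while C2 and C3 each hold two identical groups.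

The two levels differ in how the energy is computed, not in the structures: the geometries are those of B3LYP-D3(BJ)/def2-SVP; electronic energies in the gas phase are used throughout; a reaction energy is the difference between the separate, relaxed molecules of the two sides. For this step the calculation gives a reaction energy of -50.5 kcal/mol at B3LYP/def2-SVP and of -54.3 kcal/mol at B3LYP-D3(BJ)/def2-SVP: a shift of -3.8 kcal/mol. In this class, with 153 steps counted, the shift has a median of -4.2 kcal/mol, eight of ten from -7.0 kcal/mol to -3.4 kcal/mol; this step, one of those counted, lies inside that span. For a further step of this class, take 4.2 kcal/mol off its reaction energy at B3LYP/def2-SVP to estimate the one at B3LYP-D3(BJ)/def2-SVP; 2.8 kcal/mol is the margin, that span's farthest reach from its median; what the margin covers is the shift's spread among the counted steps, not the error of either level; in this class the margin exceeds half of the median shift (2.8 kcal/mol against 4.2 kcal/mol): eight of ten counted steps shift the same way, by anything from -7.0 kcal/mol to -3.4 kcal/mol, so the rule gives the direction rather than the size. On this step: -50.5 kcal/mol less 4.2 kcal/mol gives -54.7 kcal/mol, where B3LYP-D3(BJ)/def2-SVP gives -54.3 kcal/mol, 0.4 kcal/mol away, inside the margin; the rule aside, 3.8 kcal/mol separates the value at B3LYP/def2-SVP from the value at B3LYP-D3(BJ)/def2-SVP.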